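I read the drawings before anything else. The reactants are `N[O:2][CH3:1]` and `C[CH:3]=[O:7]`. In the first, O2 sits between the methyl carbon C1 and an amino group. In the second, the carbonyl carbon C3 carries a methyl group, a hydrogen and the double bond to O7.

Now the two channels. Channel 2 gives `C[CH:3]([O:7][CH3:1])[O:2]N`. Channel 1 gives `C[C@H:3]([O:7][CH3:1])[O:2]N`. The two channels are one and the same reaction, which gives both enantiomers. Any gap between the channels' numbers comes only from the shapes of the structures computed, not from the hand or stereo mark drawn. I check the bond list for each. O2-C3 forms. C1-O7 forms. C1-O2 breaks. C3-O7 drops to a single bond. The list is identical in the two channels. The four reacting atoms C1, O2, C3 and O7 make a four-membered ring at each saddle point. What separates the two drawings is the marking at C3. Channel 1 writes a defined configuration there. Channel 2 writes none. In the product C3 holds four different groups: a methyl group, a hydrogen, a methoxy group and an aminooxy group.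

What would one guess from this alone? The forecaster reasoned that the carbonyl partner has two mirror-related sides and that the other partner has no stereocentre. It reasoned that the two possible saddle points should be mirror images with equal energy. The forecaster thought that an unmarked centre would simply be one of these two arrangements. Any leftover difference was expected to come from the optimisations stopping at slightly different spots. The two barriers should then coincide.

I turn to the geometries, channel 2 as my opening case. For the two new bonds, C1-O7 at the transition state of channel 2, 2.11 Å, is longer than O2-C3, 1.58 Å. For the methyl carbon and its two oxygens, C1-O2 at the transition state of channel 2, 2.02 Å, is shorter than C1-O7, 2.11 Å. Channel 1 next: O2-C3 at the transition state of channel 1, 1.59 Å, is shorter than C1-O7, 2.11 Å, and C1-O7 at the transition state of channel 1, 2.11 Å, is longer than C1-O2, 2.03 Å.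

How far has each bond changed? I fix the yardstick: bond orders are Wiberg bond orders in the IAO basis, at B3LYP-D3(BJ)/def2-SVP on the data set's geometries. For channel 2, O2-C3 is further along than C1-O7 at the transition state of channel 2. For channel 1, at the transition state of channel 1, O2-C3 is further along than C1-O7, and C1-O2 is further along than C1-O7 at the transition state of channel 1. On position, the transition state is central in both channels. Side by side, the two channels are about the same in the O2-C3 distance, the C1-O7 distance, the C1-O2 distance, the share of its change in bond order that O2-C3 has made, the share of its change in bond order that C1-O7 has made and the share of its change in bond order that C1-O2 has made, all at the transition state.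

Now I need energies, and a convention for them: what follows is electronic energy at B3LYP-D3/TZVP in the gas phase wherever nothing else is named, with each barrier counted from the separate reactants, each as the data set optimised it on its own. The energies are the RGD1 data set's own, at B3LYP-D3/TZVP; the set assigned each saddle point to its reaction with a trained classifier and reports no path followed from any of them at a DFT level; bond orders and charges are ours, at B3LYP-D3(BJ)/def2-SVP on the data set's geometries. On the two sides of the reaction, the reaction energy in electronic energy at B3LYP-D3/TZVP in the gas phase (between the molecules of the two sides, each as the data set optimised it on its own) on channel 1, -11.1 kcal/mol, and that on channel 2, -11.1 kcal/mol, are about the same. On the two barrier heights: the blind forecast that the two barriers would come out about the same holds: the barrier in electronic energy at B3LYP-D3/TZVP in the gas phase (above the separate reactants, each as the data set optimised it on its own) on channel 1, 58.3 kcal/mol, and that on channel 2, 57.8 kcal/mol, are about the same. For the gap the calculation gives this much: the barrier in electronic energy at B3LYP-D3/TZVP in the gas phase (above the separate reactants, each as the data set optimised it on its own) of channel 2 and that of channel 1 lie 0.5 kcal/mol apart, which counts as about the same. No winner is named among these channels: the data set holds further channels from this reactant that are not told here.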